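Two bonds have to break in `C[c:8]1[n:6][n:3][n:7](-c2cccc(C3CC3)c2)[n:1]1>>C[C:8]#[N+:1][N-:7]c1cccc(C2CC2)c1.[N:6]#[N:3]`: C8-N6 and N7-N3. C8-N1 ends as the triple bond drawn in the product chain, and N3-N6 ends as the triple bond of molecular nitrogen. The ring comes apart: N3 and N6 leave as molecular nitrogen, while C8, N1 and N7 stay in a chain that carries the methyl group on C8 and the aryl ring on N7.

That drawing is the cyclopropyl member. Its partner is `CCC(=O)c1cccc(-[n:7]2[n:3][n:6][c:8](C)[n:1]2)c1`, the propanoyl member, with a propanoyl group where the first carries a cyclopropyl group. Where does the changed group sit? On the benzene ring, meta to the carbon that bears N7. It stands on neither a reacting atom nor a neighbour of one: the benzene ring lies between it and N7.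

What does a group out there do to the height of the barrier? And what does it do at the transition state? We take the barrier to begin with. Unless something else is named, an energy here is an electronic energy at ωB97M-V/def2-TZVP on geometries from B3LYP-D3(BJ)/def2-SVP in the gas phase, and a barrier is counted from the minimum at the reactant end of the path. Side by side, from the propanoyl member to the cyclopropyl member the barrier in electronic energy above the minimum at the reactant end of the path at ωB97M-V/def2-TZVP//B3LYP-D3(BJ)/def2-SVP in the gas phase goes up by 1.6 kcal/mol, from 45.6 kcal/mol to 47.2 kcal/mol.

Now we put the two transition states next to each other on the board. By bond order is meant the Wiberg bond order in the IAO basis, by charge the IAO charge, at B3LYP-D3(BJ)/def2-SVP. The aryl ring stands on N7. The next bond to ask about is N7-N3, and then C8-N6. How far has each of them come in each member? What charge sits on C8, on N7, on N3 and on N6 at that point? How evenly do the two breaking bonds change? The two members are about the same in the mean share of their change in bond order that the two breaking bonds have made, the charge on C8, the charge on N7, the charge on N3, the charge on N6 and the synchronicity, all at the transition state. Where along the path does the saddle point stand? The transition state is late in both members.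

Where does the step end? Both members leave molecular nitrogen and the chain, with the changed group still on the benzene ring. The reaction energy in electronic energy between the minima at the two ends of the path at ωB97M-V/def2-TZVP//B3LYP-D3(BJ)/def2-SVP in the gas phase for the propanoyl member, 18.4 kcal/mol, is lower than that for the cyclopropyl member, 20.9 kcal/mol.

One further pair of barriers goes on the board, and we leave the comparison with the figures above to whoever is reading. The cyclopropyl member has a barrier for the cyclopropyl member of 39.7 kcal/mol in electronic energy above the minimum at the reactant end of the path at B3LYP-D3(BJ)/def2-SVP in the gas phase. The propanoyl member has a barrier for the propanoyl member of 38.2 kcal/mol in electronic energy above the minimum at the reactant end of the path at B3LYP-D3(BJ)/def2-SVP in the gas phase.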